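What sits on the reacting atoms? In `O=[N+]([O-])[c:12]1[cH:2][cH:9][cH:5][c:7]([O:11][CH2:8][CH:10]=[CH2:1])[cH:13]1` the ether oxygen O11 is bonded to ring carbon C7 and to the methylene carbon C8 of an allyl chain that runs on through C10 to the terminal C1. C5 is a ring carbon next to C7 and bears a hydrogen. The nitro group stands on C12, opposite C5 in the ring.

Which bonds must change to reach `O=[N+]([O-])[C:12]1=[CH:13][C:7](=[O:11])[C@H:5]([CH2:1][CH:10]=[CH2:8])[CH:9]=[CH:2]1`? C5-C1 forms and O11-C8 breaks. C7-O11 rises to a double bond, and so does C8-C10, while C10-C1 drops to a single bond. The six atoms C1, C10, C8, O11, C7 and C5 make up the ring of the transition state, a chair.

How high should the climb be? The forecaster reasoned that the ring gives up its sextet on the way and that the new carbonyl group would repay only part of that cost. It thought that the nitro group could take up some negative charge from the oxygen-bearing fragment, which should bring the barrier down slightly. For the product the forecaster expected the lost sextet and the two new strong bonds to balance roughly. The nitro group, joined through the C12-C13 double bond to the carbonyl group, should then tip the step slightly toward the product.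

A convention comes before any energy: barriers are counted from the minimum at the reactant end of the path; unless something else is named they are given in electronic energy, in the gas phase, at M06-2X/def2-TZVP//B3LYP-D3(BJ)/def2-SVP. At this level the calculation gives a 42.7 kcal/mol barrier. On the barrier, the forecast of 32.0 kcal/mol for the barrier came out 10.7 kcal/mol too low. On the reaction energy, the blind forecast of -3.0 kcal/mol for the reaction energy between the minima at the two ends of the path at M06-2X/def2-TZVP came out 20.8 kcal/mol too low.

What does the vibrational ground state add? Zero-point energy is the energy that vibrations keep even at absolute zero. Here going from electronic energy to electronic energy with zero-point energy lowers the barrier by 1.6 kcal/mol.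

What of heat content? Enthalpy adds the thermal energy of motion. At this level going from electronic energy to enthalpy lowers the barrier by 1.9 kcal/mol.

What of entropy and the standard state? Free energy adds the entropy term, here with every vibration taken as harmonic and referred to a standard concentration. The calculation gives a 42.0 kcal/mol barrier in free energy (harmonic, 1 M) above the minimum at the reactant end of the path at M06-2X/def2-TZVP//B3LYP-D3(BJ)/def2-SVP in the gas phase.

What do other levels make of the same geometry? In the calculation the same saddle point gives a barrier in electronic energy of 36.0 kcal/mol at B3LYP-D3(BJ)/def2-SVP, 33.9 kcal/mol at B3LYP-D3(BJ)/def2-TZVP, 44.0 kcal/mol at ωB97M-V/def2-SVP and 42.7 kcal/mol at M06-2X/def2-TZVP.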